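The forecaster could see the structures and which bonds change, and it could see no number of the calculation. I start from the same place. The reaction as drawn is `Clc1ccc(-c2cccc([C:1]3=[CH:10][C:5](=[O:9])[C:3](=[O:8])[O:6]3)c2)cc1>>Clc1ccc(-c2cccc([C:1]([CH:10]=[C:5]=[O:9])=[O:6])c2)cc1.[C-:3]#[O+:8]`. As drawn, from left to right, this step is a loss of carbon monoxide from a furan-2,3-dione to an alpha-oxoketene.

I read the structure atom by atom. The reactant holds a five-membered ring of four carbons and one oxygen. C1 carries the aryl group and a double bond to C10. C10 joins C5, and C5 bears O9. C3 bears O8 and sits between C5 and O6. Two bonds break, O6-C3 and C3-C5, and none forms. C3 leaves with O8 as carbon monoxide, and C3-O8 rises to a triple bond. O6-C1 rises to a double bond. C5-C10 rises to a double bond as well. C10-C1 drops to a single bond. That is all the drawing tells me.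

Now the forecast. The forecaster reasoned that O6-C3 was the weaker and more polar of the two breaking bonds. It reasoned that the lone pair on O6 would push toward the two carbonyl groups. O6-C3 should therefore stand stretched at the saddle point. C3-C5 would lag and should stretch less. The forecaster argued that two bonds must break while a small molecule and a cumulene emerge. It expected the carbon monoxide triple bond to help the barrier. It also expected the loss of cyclic conjugation and the making of a ketene to push the barrier up. The forecaster guessed a figure for the barrier and for each of the two lengths. With both bonds extended and the acyl ketene geometry largely developed, the saddle point should lie late.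

Now I go to the calculation, one item at a time. I begin with the carbon-oxygen bond. The calculation has O6-C3 measuring 1.39 Å at the reactant end of the path and O6-C3 measuring 2.07 Å at the transition state. The forecast of 2.05 Å for O6-C3 is 0.02 Å shorter than the calculated value and counts as a hit.

Next is the carbon-carbon bond. The optimised structures have C3-C5 measuring 1.56 Å at the reactant end of the path and C3-C5 measuring 2.08 Å at the transition state. The forecast of 1.85 Å for C3-C5 is 0.23 Å shorter than the calculated value.

Lengths are settled. I need a measure of bonding now: by bond order is meant the Wiberg bond order in the IAO basis, by charge the IAO charge, at B3LYP-D3(BJ)/def2-SVP. How far has each bond come? I read a bond order of 0.25 for O6-C3 at the transition state and a bond order of 0.36 for C3-C5. The departing unit shows a bond order of 2.39 for C3-O8. The bonds that stay in the organic fragment have their own values: a bond order of 1.55 for O6-C1, a bond order of 1.45 for C5-C10 and a bond order of 1.20 for C10-C1. I check the departing carbon too, with a charge of 0.47 e on C3 at the reactant end of the path and then a charge of 0.27 e on C3 at the transition state. Its neighbour has a charge of 0.29 e on C5 at the reactant end of the path and then a charge of 0.43 e on C5 at the transition state.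

I turn to the two breaking bonds as fractions of their whole change. O6-C3 has made 76% of its change in bond order. C3-C5 has made 59% of its change in bond order. The two breaking bonds have made 67% of their change in bond order on average. At the transition state, C3-C5 is less advanced than O6-C3. Along the path the bonds change in one stage. The blind forecast that the transition state would be late holds: this is a late transition state.

One question remains: how high is the climb? What follows is electronic energy at ωB97M-V/def2-TZVP on geometries from B3LYP-D3(BJ)/def2-SVP in the gas phase wherever nothing else is named, with each barrier counted from the minimum at the reactant end of the path. The calculation gives a reaction energy of 12.4 kcal/mol in electronic energy between the minima at the two ends of the path at ωB97M-V/def2-TZVP//B3LYP-D3(BJ)/def2-SVP in the gas phase. For the climb itself I have a barrier in electronic energy above the minimum at the reactant end of the path at ωB97M-V/def2-TZVP//B3LYP-D3(BJ)/def2-SVP in the gas phase that comes to 28.2 kcal/mol. The blind forecast of 31.0 kcal/mol for the barrier in electronic energy above the minimum at the reactant end of the path at ωB97M-V/def2-TZVP//B3LYP-D3(BJ)/def2-SVP in the gas phase lies 2.8 kcal/mol over the calculated value.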